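In `C/[C:5](N)=[CH:3]\[C@H:7](N)[N:1](C)N` the atom C7 carries an amino group, a hydrogen and the nitrogen N1, and N1 itself bears a methyl group and a further amino group. Next to C7 stands C3, a carbon with one hydrogen, joined by a double bond to C5. C5 holds a methyl group and an amino group of its own.

What has to change to reach `C[C@:5](N)(/[CH:3]=[CH:7]\N)[N:1](C)N`? There N1, with both of its groups still attached, is bonded to C5, and the double bond lies between C3 and C7. So N1-C5 forms and C7-N1 breaks. C5-C3 drops to a single bond, and C7-C3 rises to a double bond. The nitrogen group moves from one end of a chain of three carbons to the other end.

What shape does the saddle point take? The reacting atoms N1, C7, C3 and C5 form a ring of four atoms there.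

How high is the barrier of this shift, and on which side of the path does the energy balance lie? One convention comes ahead of any value: energies are given in electronic energy at B3LYP-D3(BJ)/def2-SVP in the gas phase, unless something else is named, and a barrier is counted from the minimum at the reactant end of the path. The saddle point and the minima on both sides were optimised at that level, and every other level named below is a single point on those structures. For the climb the calculation finds a 58.7 kcal/mol barrier in electronic energy above the minimum at the reactant end of the path at B3LYP-D3(BJ)/def2-SVP in the gas phase. Across the whole step it gives a reaction energy of -3.3 kcal/mol in electronic energy between the minima at the two ends of the path at B3LYP-D3(BJ)/def2-SVP in the gas phase.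

What does the dispersion term contribute? With the term left out, the result is a 60.7 kcal/mol barrier in electronic energy above the minimum at the reactant end of the path at B3LYP/def2-SVP//B3LYP-D3(BJ)/def2-SVP in the gas phase. Put as a difference, at B3LYP-D3(BJ)/def2-SVP, in electronic energy, the D3(BJ) dispersion term lowers the barrier, counted from the minimum at the reactant end of the path, by 2.0 kcal/mol. The balance of the step then comes out as a reaction energy of -1.6 kcal/mol in electronic energy between the minima at the two ends of the path at B3LYP/def2-SVP//B3LYP-D3(BJ)/def2-SVP in the gas phase.

What does the next level yield on these structures? The single points lead to a 58.7 kcal/mol barrier in electronic energy above the minimum at the reactant end of the path at M06-2X/def2-TZVP//B3LYP-D3(BJ)/def2-SVP in the gas phase. As for the shift, going from B3LYP-D3(BJ)/def2-SVP to M06-2X/def2-TZVP//B3LYP-D3(BJ)/def2-SVP, in electronic energy in the gas phase, moves the barrier, counted from the minimum at the reactant end of the path, by 0.1 kcal/mol, which counts as about the same. The two ends of the path are separated by a reaction energy of -4.3 kcal/mol in electronic energy between the minima at the two ends of the path at M06-2X/def2-TZVP//B3LYP-D3(BJ)/def2-SVP in the gas phase.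

And the remaining level? Here the step has a reaction energy of -4.1 kcal/mol in electronic energy between the minima at the two ends of the path at ωB97M-V/def2-TZVP//B3LYP-D3(BJ)/def2-SVP in the gas phase. The saddle point stands at a 57.0 kcal/mol barrier in electronic energy above the minimum at the reactant end of the path at ωB97M-V/def2-TZVP//B3LYP-D3(BJ)/def2-SVP in the gas phase. Against the level of the geometry, going from B3LYP-D3(BJ)/def2-SVP to ωB97M-V/def2-TZVP//B3LYP-D3(BJ)/def2-SVP, in electronic energy in the gas phase, lowers the barrier, counted from the minimum at the reactant end of the path, by 1.6 kcal/mol.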